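`[Rh+2:6]<-1<-2<-3<-4([O:2]C(C)=[O:3])(<-[c]5([c]1(C)[c]2([c-]4(C)[c]35C)C)C)<-[n:4]1c(ccc2c1[C@@H](C#N)CCC2)-c1[cH:1]cccc1`

Begin with the organic partner, a pyridine bound to rhodium through N4. A saturated ring is fused to that pyridine and carries a cyano group on its stereogenic carbon. A phenyl group sits on the other carbon flanking N4, and C1 is an ortho carbon of that phenyl, carrying H1. Here is the step: `[Rh+2:6]<-1<-2<-3<-4([O:2]C(C)=[O:3])(<-[c]5([c]1(C)[c]2([c-]4(C)[c]35C)C)C)<-[n:4]1c(ccc2c1[C@@H](C#N)CCC2)-c1[cH:1]cccc1>>[Rh+2:6]<-1<-2<-3<-4<-5([c:1]6c(cccc6)-c6[n:4]5c5c(cc6)CCC[C@@H]5C#N)(<-[O:2]=C(C)[OH:3])<-[c]5([c]1(C)[c-]4([c]2(C)[c]53C)C)C`

The origin of the coordinates and energies is OrbMol v2, which is a neural network potential.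

What else sits on the metal? The ligands of Rh6 at the start include pentamethylcyclopentadienyl and acetate. How do you read the drawing around rhodium? An arrow shows a ligand atom that lends electrons to the metal, and neighbouring carbons with arrows are held side-on as one unit. Which atoms take part? As drawn, Rh6-C1 and H1-O3 form, and C1-H1 breaks.

What happens here is a carbon-hydrogen cleavage at rhodium in which a bound carboxylate takes the hydrogen.

Follow the atoms to the end of the drawing. The phenyl and the pyridine now hold rhodium together, through C1 and N4, in a chelate ring. The acetate has become acetic acid, still on the metal through O2, with the former H1 on O3. The cyano group, the stereogenic carbon and the saturated ring stay as drawn, spectators throughout.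

Now for what the drawing leaves open. How does C1 stand toward the metal before the step begins? At the start C1 is within reach of Rh6, a contact that is not drawn. Which form of the acetate do you start from? The start is the form with one carboxylate arm free, and the cost of getting there from the chelate is left out. What charge does the system carry? The system bears one positive charge, with no counterion.

Next, take the shape at the three points. How far does the metal reach toward the phenyl? In the reactant form Rh6-C1 is 2.58 Å, at the transition state 2.22 Å, in the product form 2.02 Å. And the bond that breaks? C1-H1 is 1.10 Å in the reactant form and 1.33 Å in the transition state. Where does H1 land? At the saddle point H1-O3 is 1.33 Å, in the product form 0.98 Å. How straight is its path? The angle C1-H1-O3 is 166° at the transition state. Does the acetate stay on rhodium? In the reactant form Rh6-O2 is 2.04 Å, at the saddle point 2.09 Å, in the product form 2.16 Å. What do the angles at the metal look like? The angle O2-Rh6-C1 measures 101° in the transition structure. The angle N4-Rh6-C1 goes from 77° at the saddle to 79° in the product form.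

Turn now to the energies.

OrbMol v2 was fitted to ωB97M-V/def2-TZVPD; a small network trained at that level on like steps corrected the electronic energies.

What do those numbers leave out? Zero-point energy is missing from the electronic energies, while a hydrogen moves in this step.

Values are gas-phase electronic energy, counted from the first minimum.

The step carries a 6.0 kcal/mol barrier.

The barrier rests on one initial conformer.

Where does it end? The second minimum sits 13.5 kcal/mol below the first. That leaves 19.5 kcal/mol for the reverse step.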